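At the top of the climb, how far has each of the two new bonds of this ring come, and how high is that top? Here is the step in front of you: `COC(=O)C[N+:4](=[CH2:1])[O-:3].c1coc([C:9]#[N:6])n1>>COC(=O)C[N:4]1[CH2:1][N:6]=[C:9](c2ncco2)[O:3]1`. The step drawn here, read from left to right, is a 1,3-dipolar cycloaddition of a nitrone to a nitrile. Keep the two molecules apart in your mind: partner A is `[CH2:1]=[N+:4]([O-:3])CC(=O)OC`, which bears C1, O3 and N4, and partner B is `[N:6]#[C:9]c1ncco1`, which bears N6 and C9.

Now read the drawing with me. In partner A, C1 is a methylene end, double-bonded to N4, and N4 carries a formal positive charge. O3 is bonded to N4 and carries a formal negative charge. N4 also bears a methylene group with the methyl ester group on it. In partner B, C9 is triple-bonded to N6, and C9 carries an oxazole ring.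

Which bonds must form? C1-N6 forms and O3-C9 forms, and these two close a new ring. What else changes in the drawing? C1-N4 drops to a single bond, and N6-C9 drops to a double bond. So the carbon end of partner A meets the nitrogen of partner B, and the oxygen meets the carbon. That leaves you with open questions. Does one new bond stand further along than the other at the saddle point? Which partner gives up charge? What does the distortion cost?

Go to the saddle point, then. There C1, N4, O3, C9 and N6 form a ring. The structure has a single imaginary frequency of 406i cm-1. Look at the new contacts: the optimised geometry has lengths of 2.07 Å for C1-N6 and 1.89 Å for O3-C9 at the transition state. Set those beside the end of the path, with a C1-N6 distance of 1.46 Å at the product end of the path and an O3-C9 distance of 1.37 Å.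

What do those distances mean in terms of bonding? The bond orders are of Wiberg's kind, in the IAO basis and the charges are IAO charges, at B3LYP-D3(BJ)/def2-SVP. At the saddle point the calculation finds a bond order of 0.38 for C1-N6 at the transition state and a bond order of 0.42 for O3-C9. The bonds already drawn in the two partners show a bond order of 1.41 for C1-N4, a bond order of 2.38 for N6-C9 and a bond order of 1.14 for N4-O3. How far is that along the way? C1-N6 has covered 37% of the way to its product bond order, and O3-C9 has covered 40% of the way to its product bond order. So, does one bond stand further along? O3-C9 and C1-N6 are about equally far along at the transition state. Where does the saddle point lie between the two ends? The transition state is early, and the path has a single stage.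

Which way does charge move? Partner A has given up 0.12 e of charge at the transition state, and partner B has taken up 0.12 e of charge at the transition state.

Now for the height. Barriers are counted from the separated molecules; unless something else is named they are given in enthalpy, in the gas phase, at ωB97M-V/def2-TZVP//B3LYP-D3(BJ)/def2-SVP. The computed climb comes out as a 9.2 kcal/mol barrier in enthalpy above the separated molecules at ωB97M-V/def2-TZVP//B3LYP-D3(BJ)/def2-SVP in the gas phase.

What does it cost, in electronic energy, to bend each partner into shape? The electronic distortion energy of partner B at B3LYP-D3(BJ)/def2-SVP in the gas phase, 10.5 kcal/mol, is smaller than that of partner A, 19.3 kcal/mol. And what comes back from the contact between them? The 19.3 kcal/mol of electronic energy to distort partner A, the 10.5 kcal/mol of electronic energy to distort partner B and the electronic interaction energy of -25.3 kcal/mol between them add up to the barrier of 4.5 kcal/mol in electronic energy above the separated molecules at B3LYP-D3(BJ)/def2-SVP in the gas phase.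

Where does the step end? The calculation places the product at a reaction energy of -30.5 kcal/mol in enthalpy between the separate, relaxed molecules of the two sides at ωB97M-V/def2-TZVP//B3LYP-D3(BJ)/def2-SVP in the gas phase.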